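`C[N+:3](=[CH2:8])[N-:9]C(=O)C(F)(F)F.Clc1cccc([C:4]#[CH:7])c1>>C[N:3]1[CH2:8][CH:7]=[C:4](c2cccc(Cl)c2)[N:9]1C(=O)C(F)(F)F`

`C[N+:3](=[CH2:8])[N-:9]C(=O)C(F)(F)F.N#CC[C:4]#[CH:7]>>C[N:3]1[CH2:8][CH:7]=[C:4](CC#N)[N:9]1C(=O)C(F)(F)F`

One class holds both reactions shown: taken from left to right as drawn, either one is a 1,3-dipolar cycloaddition of an azomethine imine to an alkyne.

The left-hand side of both reactions holds the same azomethine imine: N3 bears a methyl group and a positive formal charge, is double-bonded to the methylene carbon C8, and is singly bonded to N9, which bears a negative formal charge and a trifluoroacetyl group. Its partner in each reaction is a terminal alkyne, with C7 as the carbon that bears hydrogen and C4 as the carbon that bears the substituent. The right-hand side of each reaction is a single neutral molecule with a five-membered ring that contains two adjacent nitrogen atoms. Read around this ring, the atoms are N3, C8, C7, C4 and N9. Two new bonds are present on the right-hand side: C8-C7 forms and N9-C4 forms. C8-N3 drops to a single bond, and the triple bond C7-C4 drops to a double bond. The changed group stands on C4, an atom whose bonds change, on both sides of the reaction: on the alkyne carbon on the left, and on the ring carbon bonded to N9 on the right. In the 3-chlorophenyl member, C4 is bonded directly to a benzene ring, with chlorine at a meta position on that ring. In the cyanomethyl member, C4 is bonded to a methylene carbon that carries the cyano group.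

Which member has the lower, that is the more negative, reaction energy is said only for differences above 1.0 kcal/mol; the structures of reactants and products were optimised once, in the gas phase, and both media use them; the reaction energies compared are electronic ones, from the single level B3LYP-D3(BJ)/def2-SVP; either member's reaction energy is a difference between the separate, relaxed molecules of the two sides: right-hand side less left-hand side. The 3-chlorophenyl member has a reaction energy of -59.8 kcal/mol in the gas phase, the cyanomethyl member one of -63.9 kcal/mol; the difference comes to 4.1 kcal/mol, and the lower value belongs to the cyanomethyl member. In a conductor-like polarizable continuum model of toluene, -56.8 kcal/mol is computed as the reaction energy of the 3-chlorophenyl member, -60.3 kcal/mol as that of the cyanomethyl member; the cyanomethyl member's reaction energy is the lower of the two, by 3.5 kcal/mol. Run the cyanomethyl member's reaction forwards and the 3-chlorophenyl member's backwards, on paper: the energy of that exchange is the cyanomethyl member's reaction energy less the 3-chlorophenyl member's. From the gas phase to the conductor-like model of toluene, +3.0 kcal/mol is the shift of the 3-chlorophenyl member's reaction energy and +3.6 kcal/mol that of the cyanomethyl member's; the difference between the two changes by 0.6 kcal/mol, from -4.1 kcal/mol to -3.5 kcal/mol. In this class, where 263 pairs of 257 reactions are counted, signs aside, the median is 3.1 kcal/mol for a reaction energy's shift and 0.3 kcal/mol for a difference's change, and 0.7 kcal/mol bounds the change in eight pairs out of ten; 197 pairs can be ranked in the gas phase, and in the conductor-like model of toluene the ranking is unchanged in 191, reversed in none and lost, as too close, in 6; the pairs counted for the class include this pair. On a further pair from this class, the difference in the conductor-like model of toluene can be put equal to the one in the gas phase, a rule that is off by 0.7 kcal/mol or less eight times out of ten; in 191 of the 197 ranked pairs the lower member stays the same; a difference changes by 0.3 kcal/mol in the median, a reaction energy on its own shifts by 3.1 kcal/mol: at least twice as much; the counts compare one setting with the other and give no verdict on the continuum model. The rule, applied to this pair, misses by 0.6 kcal/mol, within the 0.7 kcal/mol allowed; the ranking is the same both times: the cyanomethyl member lies lower in the gas phase and in the conductor-like model of toluene.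

How often such an estimate holds was counted on some computed cases of the class; for further cases it may hold less often.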